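`N#CC[C:2](CC#N)=[N+:4]([O-])[O-].CC(C)(C)[CH:7]=[O:5]`

Two carbon centres carry this case, and the drawn structures already say a good deal about each. In the first partner, C2 holds two cyanomethyl groups, each joined to C2 through its methylene end, so that the cyano groups stand one carbon removed from the reacting atom; its third neighbour is N4, to which C2 is drawn with a double bond. N4 bears a formal positive charge and two oxygens, each drawn with a formal negative charge, so the partner as a whole carries one net negative charge. In the second partner, C7 holds a tert-butyl group and a hydrogen and is doubly bonded to O5. The reaction as drawn is `N#CC[C:2](CC#N)=[N+:4]([O-])[O-].CC(C)(C)[CH:7]=[O:5]>>CC(C)(C)[C@H:7]([C:2](CC#N)(CC#N)[N+:4](=O)[O-])[O-:5]`. The step drawn here, read from left to right, is an addition of a nitronate to an aldehyde, the carbon-carbon step of the Henry reaction.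

Reading across the arrow, one bond forms, C2-C7. C2-N4 drops to a single bond, and C7-O5 drops to a single bond. On the right-hand side, C2 has four non-hydrogen neighbours: the two methylene carbons, N4 and C7. C7 carries the tert-butyl group, the hydrogen, O5 and C2, and is drawn with a defined configuration. The formal negative charge now stands on O5, while N4 keeps its formal positive charge, with one oxygen doubly bonded and the other singly bonded and negative.

What the drawings leave open is where on the path the transition state stands and what height the step reaches. Those are matters for the calculation, and they need a common footing. Unless the sentence names something else, read every energy as electronic energy at B3LYP-D3(BJ)/ma-def2-SVP (with p functions on hydrogen) in a conductor-like polarizable continuum model of dimethyl sulfoxide and every barrier as measured from the complex of the two partners; the geometries were optimised in that medium too. The bond orders are of Wiberg's kind, in the IAO basis and the charges are IAO charges.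

The bond to follow along the path is C2-C7, between the two reacting carbons. At 1% of the stretch of the path in which the bonds change, the electronic energy at B3LYP-D3(BJ)/ma-def2-SVP (with p functions on hydrogen) in a conductor-like polarizable continuum model of dimethyl sulfoxide is 4.3 kcal/mol above the complex of the two partners, with C2-C7 at 2.84 Å (bond order 0.04). The path runs in one stage. Where does the transition state lie? 86% of the stretch of the path in which the bonds change lies before the transition state. Is that transition state early or late? Judged by how far the bond change has come at the transition state, 72% (under 40% early, over 60% late), the transition state is late; the per cent of the stretch says where it lies on the way, which is another measure. The atoms to look at there are again C2 and C7. At 86% of the stretch of the path in which the bonds change, the electronic energy at B3LYP-D3(BJ)/ma-def2-SVP (with p functions on hydrogen) in a conductor-like polarizable continuum model of dimethyl sulfoxide is 14.6 kcal/mol above the complex of the two partners, with C2-C7 at 1.91 Å (bond order 0.56). For the step as a whole, the calculation finds a 13.9 kcal/mol reaction energy between the minima at the two ends of the path, in electronic energy at B3LYP-D3(BJ)/ma-def2-SVP (with p functions on hydrogen) in a conductor-like polarizable continuum model of dimethyl sulfoxide. How high is the barrier of the step? The step has a barrier of 14.6 kcal/mol above the complex of the two partners, in electronic energy at B3LYP-D3(BJ)/ma-def2-SVP (with p functions on hydrogen) in a conductor-like polarizable continuum model of dimethyl sulfoxide. Beside it stands a barrier of 14.3 kcal/mol above the complex of the two partners, in electronic energy at ωB97M-V/def2-TZVP//B3LYP-D3(BJ)/ma-def2-SVP (with p functions on hydrogen) in a conductor-like polarizable continuum model of dimethyl sulfoxide.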